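`[F:6][C:8][F:1].Clc1ccccc1[C:2]#[C:5]c1ccccc1`

Start with what you can read off the drawing. C8 in `[F:6][C:8][F:1]` carries two fluorine atoms, F6 and F1, and no other group. In `Clc1ccccc1[C:2]#[C:5]c1ccccc1` C2 and C5 are joined by a triple bond, and each of them bears an aryl ring: C2 has the ring with a chlorine atom ortho to the alkyne, and C5 has the plain phenyl ring. Write the step out: `[F:6][C:8][F:1].Clc1ccccc1[C:2]#[C:5]c1ccccc1>>Clc1ccccc1[C:2]1=[C:5](c2ccccc2)[C@@:8]1([F:6])[F:1]`. As drawn, from left to right, this step is an addition of a singlet carbene to an alkyne (a cyclopropene forms). Two bonds form, C8-C2 and C8-C5. The drawn product holds a ring of three carbon atoms, and both fluorine atoms stay on one ring carbon.

What would you say from the structures alone? The forecaster reasoned that the carbene would act as an electrophile and would seek the alkyne carbon richer in electrons. It supposed that chlorine would draw electron density out of its ring and thereby away from C2, but it probably mistook the carbon: such a ring usually leaves the far carbon, C5, the poorer in electrons. The chlorine atom should also stand in the way near C2. On both counts, as the forecaster saw it, C8-C5 should form ahead of C8-C2, with the second bond closing as the ring forms. The forecaster thought that the stabilized carbene and the somewhat deactivated alkyne would decide how high the barrier stands. The forecaster expected an early transition state, since the whole change should be strongly exothermic. It also expected one continuous stage with a single transition state, even with the two bonds forming unevenly.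

Now you turn to the calculation and walk the path from the reactant end. Barriers are counted from the complex of the two partners; unless something else is named they are given in electronic energy, in the gas phase, at B3LYP-D3(BJ)/def2-SVP. The bond orders are of Wiberg's kind, in the IAO basis.

Where does the transition state lie? The transition state lies at 37% of the stretch of the path in which the bonds change. How far have the bond changes come there? The blind forecast that the transition state would be early holds: judged by how far the bond changes have come at the transition state, 26% on average (under 40% early, over 60% late), the transition state is early; the per cent of the stretch says where it lies on the way, which is another measure. And how high is the climb to it? The calculation finds a barrier in electronic energy above the complex of the two partners at ωB97M-V/def2-TZVP//B3LYP-D3(BJ)/def2-SVP in the gas phase that comes to 9.4 kcal/mol. For the path itself you have a barrier in electronic energy above the complex of the two partners at B3LYP-D3(BJ)/def2-SVP in the gas phase that comes to 5.6 kcal/mol. The blind forecast of 15.0 kcal/mol for the barrier in electronic energy above the complex of the two partners at B3LYP-D3(BJ)/def2-SVP in the gas phase lies 9.4 kcal/mol over the calculated value.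

Turn now to C8 and its bonds to C2 and C5: 49% into the stretch of the path in which the bonds change, the electronic energy at B3LYP-D3(BJ)/def2-SVP in the gas phase stands at 3.7 kcal/mol above the complex of the two partners; C8-C2 is 1.85 Å long (bond order 0.57), C8-C5 is 2.42 Å long (0.35). Do the two new bonds change together or one after the other? The blind forecast that C8-C5 would change before C8-C2 along the path does not hold: along the path C8-C5 lags behind C8-C2. C8-C2 reaches half of its change at 47% of the stretch of the path in which the bonds change, and C8-C5 reaches half of its change at 66% of that stretch.

Stay with C8-C2 and C8-C5 for the next point: 97% into the stretch of the path in which the bonds change, the electronic energy at B3LYP-D3(BJ)/def2-SVP in the gas phase stands at 30.3 kcal/mol below the complex of the two partners; C8-C2 is 1.43 Å long (bond order 1.03), C8-C5 is 1.61 Å long (0.85). The point at 97% of that stretch is not the path's end: its energy stands 22.7 kcal/mol above the minimum at the product end of the path. The calculation gives a reaction energy of -53.0 kcal/mol in electronic energy between the minima at the two ends of the path at B3LYP-D3(BJ)/def2-SVP in the gas phase.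

And what shape has the path as a whole? The blind forecast that the path would run in one stage holds: the path runs in one stage.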